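Look at this reaction with me and ask which bonds have to be made and broken: `COC[CH:10]=[CH2:2].Fc1c(F)c(F)c([C:1](=[O:4])[O:6][OH:5])c(F)c1F>>COC[C@H:10]1[CH2:2][O:5]1.Fc1c(F)c(F)c([C:1]([OH:4])=[O:6])c(F)c1F`. The step drawn here, read from left to right, is an epoxidation of an alkene by a peracid (the Prilezhaev reaction).

You need three new bonds, C2-O5, C10-O5 and H5-O4, and two bonds have to break, O5-O6 and O5-H5. Where do these atoms sit? On the left you have allyl methyl ether, and C10 and C2 are the two carbons of its double bond. C2 is a methylene end carrying two hydrogens. C10 carries one hydrogen and a methoxymethyl group, whose methylene carbon is joined to the oxygen of a methoxy group. Now the partner. It is a peracid, with a pentafluorophenyl ring on C1, and that ring has fluorine on all five positions other than the one bonded to C1. C1 also carries O4 as its carbonyl oxygen and O6 through a single bond. O6 is joined to O5, and O5 bears H5. Which oxygen ends up on the alkene carbons? It is O5, the outer oxygen of that chain, and it forms bonds to both C2 and C10. What else has to change? C2-C10 drops to a single bond. O6-C1 rises to a double bond, and C1-O4 drops to a single bond. What do you have on the right? The new ring is an epoxide of three atoms, C2, C10 and O5, with the methoxymethyl group on C10. Beside it stands pentafluorobenzoic acid, with the former H5 on O4.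

Barriers from the separated molecules, in electronic energy, in the gas phase, on geometries optimised at B3LYP-D3(BJ)/def2-SVP. 14.9 kcal/mol at B3LYP/def2-SVP, 9.0 kcal/mol at B3LYP-D3(BJ)/def2-SVP: this step's barrier moves by -5.9 kcal/mol between the two. In its class, 149 steps computed alike, the same change comes to -4.3 kcal/mol in the median and to between -5.4 kcal/mol and -3.5 kcal/mol in eight of ten: this step lies under the lower end of that span. Add the class's median to a barrier at B3LYP/def2-SVP: in eight of ten or more of these steps the sum lay within 1.1 kcal/mol of the barrier at B3LYP-D3(BJ)/def2-SVP; on a next step of the class allow for as much. For this step the sum did not come within the allowance: 10.6 kcal/mol, 1.6 kcal/mol from its barrier at B3LYP-D3(BJ)/def2-SVP.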